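`C/[N+:2]([O-:9])=[N:8]/C(F)(F)F.CO[C:4]#[CH:3]`

In both reactions a three-atom unit running from N8 through N2 to O9 adds across the triple bond of methoxyacetylene, `[CH:3]#[C:4]OC`. As drawn, the unit has a formal positive charge on N2, which bears a methyl group, and a formal negative charge on O9. In the alkyne, C4 bears the methoxy group and C3 is the terminal carbon. N8 joins C3 and O9 joins C4, so a five-membered ring closes. The two reactions differ in one place only, the group on N8: `C/[N+:2]([O-:9])=[N:8]/C(F)(F)F` has a trifluoromethyl group there and `C/[N:8]=[N+:2](/C)[O-:9]` has a methyl group. N8 is itself an atom that gains a bond, so the change sits directly on a reacting atom.

From the structures one would expect C3 to be the nucleophilic end of the alkyne and C4 its electrophilic end. The forecaster reasoned that the filled orbital of the alkyne should interact with the empty orbital of the dipole. It reasoned that a better acceptor should mean a lower barrier. A trifluoromethyl group on N8 should drain electron density from N8 and from the dipole, and it should make that nitrogen a better electrophile toward C3. A methyl group would feed density into the dipole in a mild way, and the dipole would then be a poorer acceptor. The forecaster concluded that the trifluoromethyl member would have the lower barrier by a moderate margin.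

The level is ωB97M-V/def2-TZVP//B3LYP-D3(BJ)/def2-SVP in the gas phase and the energies are given in electronic energy, unless something else is named; a barrier is counted from the separated molecules. The blind forecast that the trifluoromethyl member would have the lower barrier holds: the barrier in electronic energy above the separated molecules at ωB97M-V/def2-TZVP//B3LYP-D3(BJ)/def2-SVP in the gas phase for the methyl member, 26.6 kcal/mol, is higher than that for the trifluoromethyl member, 23.2 kcal/mol. On the size of the effect, the blind forecast of 4.0 kcal/mol for the gap by which the trifluoromethyl member would lie below the other, both barriers taken in electronic energy above the separated molecules at ωB97M-V/def2-TZVP//B3LYP-D3(BJ)/def2-SVP in the gas phase, came out 0.6 kcal/mol too large, which counts as a hit. Put as a single difference, the barrier in electronic energy above the separated molecules at ωB97M-V/def2-TZVP//B3LYP-D3(BJ)/def2-SVP in the gas phase of the trifluoromethyl member lies 3.4 kcal/mol below that of the methyl member.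

The group stands on N8. The next bond to ask about is N8-C3. The optimised saddle point shows 2.08 Å for N8-C3 and 2.15 Å for O9-C4 at the transition state of the trifluoromethyl member, beside 2.06 Å for N8-C3 and 2.10 Å for O9-C4 at the transition state of the methyl member. Bond orders are Wiberg bond orders in the IAO basis, at B3LYP-D3(BJ)/def2-SVP, and the two members are about the same in the N8-C3 distance, the share of its change in bond order that N8-C3 has made and the share of its change in bond order that O9-C4 has made, all at the transition state. Turning to O9-C4, the other new bond, at the opposite end of the three-atom unit, O9-C4 at the transition state of the trifluoromethyl member, 2.15 Å, is longer than that bond at the transition state of the methyl member, 2.10 Å. The transition state is early in both members.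

The step ends at the products `COC1=CN(C(F)(F)F)N(C)O1` and `COC1=CN(C)N(C)O1`, and the reaction energy in electronic energy between the separate, relaxed molecules of the two sides at ωB97M-V/def2-TZVP//B3LYP-D3(BJ)/def2-SVP in the gas phase for the methyl member, -42.0 kcal/mol, is higher than that for the trifluoromethyl member, -49.7 kcal/mol. The level used for the geometries supplies a second pair of barriers, and there the barrier in electronic energy above the separated molecules at B3LYP-D3(BJ)/def2-SVP in the gas phase for the methyl member, 20.5 kcal/mol, is higher than that for the trifluoromethyl member, 16.1 kcal/mol.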